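An amino group on a ring carbon and a carbonyl oxygen on the neighbouring ring carbon are the groups at the reacting atoms of `N[CH:7]1[C:6](=O)[O:5][CH2:2]1>>N[CH:7]=[CH2:2].O=[C:6]=[O:5]`. In this step, as in every member of its class, a carbon-carbon bond breaks, a carbon-oxygen bond breaks, a carbon-carbon single bond becomes a double bond and a carbon-oxygen single bond becomes a double bond; the members are steps that start from one molecule, all from two public data sets and recomputed here. Membership goes by the changing bonds and by which of them share an atom, not by what else the molecule bears; the largest member has 9 non-hydrogen atoms. The reactant `N[CH:7]1[CH2:2][O:5][C:6]1=O` is a four-membered cyclic ester whose ring runs from C7 through C6, O5 and C2 back to C7. C7 bears the amino group and one hydrogen. C6 is the carbonyl carbon of the ester: it holds the oxygen outside the ring by a double bond and is singly bonded to C7 and to the ring oxygen O5. C2 is a methylene carbon between O5 and C7. In the step, C7-C6 breaks and C2-O5 breaks, and these two bonds share no atom. C7-C2 rises to a double bond, and C6-O5 rises to a double bond. At the saddle point the reacting atoms C7, C6, O5 and C2 form a ring of four atoms. The products are aminoethene `[CH2:2]=[CH:7]N`, with the amino group on C7 and C2 now a terminal methylene carbon, and carbon dioxide `O=[C:6]=[O:5]`, in which C6 is bonded to its two oxygens alone. Gas phase, electronic energies, barriers from the minimum at the reactant end of the path; the geometries come from B3LYP-D3(BJ)/def2-SVP. The barrier of this step: 46.7 kcal/mol at M06-2X/def2-TZVP; 45.4 kcal/mol at ωB97M-V/def2-TZVP; the move, -1.3 kcal/mol. The 99 steps of its class computed alike show -0.9 kcal/mol in the median for that change, eight of ten between -1.5 kcal/mol and +0.7 kcal/mol: this step lies inside that span. A median move of -0.9 kcal/mol is less than the scatter around it: the allowance counts for more than the median; for a next step of this class computed alike, add the class's median to its barrier at M06-2X/def2-TZVP and allow 1.6 kcal/mol either way for the barrier at ωB97M-V/def2-TZVP: in the class itself that held for eight of ten or more of the steps. Left as it stands, this step's 46.7 kcal/mol at M06-2X/def2-TZVP lies 1.3 kcal/mol from its barrier at ωB97M-V/def2-TZVP; with the median added the sum reads 45.8 kcal/mol and misses by 0.4 kcal/mol: within the allowance. The 99 steps counted include this step.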